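`CO[C:4]1=[C:1]([Si](C)(C)C)[CH2:6][O:7][C:3](=O)[CH2:9]1`

The bonds in question are C9-C3 and C6-O7 in `CO[C:4]1=[C:1]([Si](C)(C)C)[CH2:6][O:7][C:3](=O)[CH2:9]1>>CO[C:4]([C:1]([Si](C)(C)C)=[CH2:6])=[CH2:9].O=[C:3]=[O:7]`. The reactant is a six-membered cyclic ester whose ring runs C4, C1, C6, O7, C3, C9 and back to C4. C3 is the carbonyl carbon: it carries an exocyclic oxygen and is joined to the ring oxygen O7, which links it to the methylene carbon C6. The second methylene carbon, C9, stands between C3 and C4. C4 and C1 share the ring's carbon-carbon double bond; C4 bears a methoxy group and C1 a trimethylsilyl group. Two bonds break in the same step, C9-C3 and C6-O7, and the ring comes apart into two molecules. C3 leaves with O7 and its exocyclic oxygen as carbon dioxide, in which O7-C3 rises to a double bond. In the other product, an open-chain diene, C9-C4 and C1-C6 rise to double bonds and C4-C1 drops to a single bond, with C9 and C6 now terminal methylene ends.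

36 reactions that we have computed ourselves make up a card (the numbers of one class's reactions, counted together) of this reaction's class: each is, as drawn, a retro-hetero-Diels-Alder loss of carbon dioxide from a 3,6-dihydro-2-pyranone to a diene; without exception they start from a 3,6-dihydro-2-pyranone with groups at positions 4 and 5. All energies here are electronic, at ωB97M-V/def2-TZVP//B3LYP-D3(BJ)/def2-SVP in the gas phase, and a barrier is measured from the minimum at the reactant end of the path. From 35.6 kcal/mol to 48.6 kcal/mol run the middle eight tenths of the card's barriers; the median of all is 44.0 kcal/mol. On its own members, one left out at a time, the card's estimate errs by 3.0 kcal/mol on the mean and stays within two kcal/mol for 58% of them. Made without this reaction, the estimate is 44.0 kcal/mol. 33.0 kcal/mol is the barrier from this reaction's own calculation. This reaction's barrier falls under the lower end of the span of eight of ten of the card's barriers. The estimate missed by 11.0 kcal/mol, too high; that is larger than the card's mean error of 3.0 kcal/mol. At the saddle point, C9-C3 spans 1.69 Å to 1.80 Å over the card's middle eight tenths, is estimated at 1.72 Å and calculated at 1.68 Å; C6-O7 spans 2.17 Å to 2.26 Å over the card's middle eight tenths, is estimated at 2.21 Å and calculated at 2.23 Å.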